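`N#Cc1ccc([C@@:6]23[CH:4]=[CH:7][C@@H:3]([CH:9]=[CH:10]2)[CH2:5][CH2:8]3)cc1`

A para-cyanophenyl group sits on C6 and a hydrogen sits on C3 in the reaction `N#Cc1ccc([C@@:6]23[CH:4]=[CH:7][C@@H:3]([CH:9]=[CH:10]2)[CH2:5][CH2:8]3)cc1>>N#Cc1ccc(-[c:6]2[cH:4][cH:7][cH:3][cH:9][cH:10]2)cc1.[CH2:5]=[CH2:8]`. As drawn, from left to right, this step is a retro-Diels-Alder loss of an alkene from a bicyclooctadiene to an arene. In the reactant, C6 and C3 are the two bridgehead carbons, and three two-carbon bridges link them: C4 and C7 joined by a double bond, C10 and C9 joined by a double bond, and the saturated bridge of C8 and C5. C8 is bonded to C6, C5 is bonded to C3, and each of these two methylene carbons bears two hydrogens. C4, C7, C9 and C10 each bear one hydrogen, and C6 bears none. Two bonds break, C6-C8 and C3-C5, and these are the two bonds that tie the saturated bridge to the bridgeheads. C5-C8 rises to a double bond, and the second product is ethylene. C6-C4, C6-C10, C7-C3 and C3-C9 are single bonds in the reactant and gain double-bond character in the product. C4-C7 and C9-C10, double bonds in the reactant, become bonds of the new benzene ring, whose six atoms are C6, C4, C7, C3, C9 and C10. The main product is a para-cyanobiphenyl, two benzene rings joined by a single bond at C6. The structures are the gas-phase ones throughout, and a solvent model is laid on them in single-point calculations; a barrier is counted from the reactant at its lowest located minimum; all barriers rest on electronic energies from B3LYP-D3(BJ)/def2-SVP. This step's barrier stands at 26.4 kcal/mol in the gas phase and at 25.5 kcal/mol in a conductor-like polarizable continuum model of acetonitrile; the shift with the change of medium is -0.9 kcal/mol. In the class as counted, 158 steps, this change of medium moves the barrier by -0.7 kcal/mol in the median; -1.2 kcal/mol to -0.1 kcal/mol covers eight of ten steps; this step is one of the counted; it lies within that span. Should a further step of the class come up, take 0.7 kcal/mol off the value in the gas phase, and the result estimates that step's barrier in the conductor-like model of acetonitrile, in most cases within 0.6 kcal/mol, the farthest that the span runs from its median; the margin tells how well the one medium's barrier can stand in for the other's, nothing on the continuum model's accuracy; the margin of this class is larger than half of its median shift (0.6 kcal/mol against 0.7 kcal/mol): in eight of ten counted steps the barrier shifts the same way, by -1.2 kcal/mol at one end and -0.1 kcal/mol at the other. Worked through for this step, 26.4 kcal/mol less 0.7 kcal/mol equals 25.7 kcal/mol; computed in the conductor-like model of acetonitrile, the barrier is 25.5 kcal/mol; the gap, 0.2 kcal/mol, lies inside the margin; the barrier in the gas phase, left as it is, lies 0.9 kcal/mol from the value computed in the conductor-like model of acetonitrile.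

How often such an estimate holds was counted on some computed cases of the class; for further cases it may hold less often.

B3LYP-D3(BJ)/def2-SVP puts this step's gas-phase barrier too low: on the same geometries ωB97M-V/def2-TZVP gives 34.0 kcal/mol.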